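As drawn in `C#C[N@@H+:1]([O-:8])[CH:9]=C>>C#C[NH:1][O:8][CH:9]=C`, the reacting nitrogen N1 carries four different groups: an ethynyl group, one hydrogen, the oxygen O8 and a vinyl group attached through its inner carbon C9. The steps classed with this one are steps that start from one molecule, taken from a public data set and computed anew; they share one pattern of bonds with it: a carbon-oxygen bond forms and a carbon-nitrogen bond breaks. The sorting looks at the changing bonds and at which of them share an atom, at nothing beyond in the molecule; the members hold up to 10 non-hydrogen atoms. The reactant is a neutral molecule with formal charges on two adjacent atoms: N1 is drawn as a positive centre with a defined configuration, and O8, bonded to N1 alone, bears the negative charge. The carbon C9 holds one hydrogen, is joined to N1 by a single bond and to the terminal methylene carbon by a double bond. The ethynyl group is joined to N1 through one carbon of a carbon-carbon triple bond, and its far carbon bears a hydrogen. One bond forms and one breaks, both at C9: C9-O8 forms and N1-C9 breaks. The vinyl group passes from the nitrogen to the neighbouring oxygen. The product is an open chain with the new C9-O8 bond: O8 now bears N1 and C9 and has no formal charge, N1 is a neutral nitrogen with three groups, and C9 is a vinyl carbon on oxygen. Both barriers are electronic energies in the gas phase, counted from the minimum at the reactant end of the path, on geometries from B3LYP-D3(BJ)/def2-SVP. Between B3LYP-D3(BJ)/def2-SVP and ωB97M-V/def2-TZVP this step's barrier moves by +3.2 kcal/mol: from 24.6 kcal/mol to 27.8 kcal/mol. Among the 145 steps of its class computed alike the median move is +0.6 kcal/mol; between -2.4 kcal/mol and +2.8 kcal/mol lie eight of ten: this step lies over the upper end of that span. A median move of +0.6 kcal/mol is less than the scatter around it: the allowance counts for more than the median; for a next step of this class computed alike, add the class's median to its barrier at B3LYP-D3(BJ)/def2-SVP and allow 3.0 kcal/mol either way for the barrier at ωB97M-V/def2-TZVP: the sum lay that near in eight of ten or more of the steps counted. If nothing is added, this step's barrier at B3LYP-D3(BJ)/def2-SVP is 3.2 kcal/mol off the one at ωB97M-V/def2-TZVP; adding the median gives 25.2 kcal/mol and leaves 2.6 kcal/mol: within the allowance; that allowance is the span's longer side from the median: a step can lie beyond the end nearer the median and within the allowance. This step is one of the 145 steps counted.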